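A: The forecaster could see the structures, the bonds that change, the level, the medium and the question asked, and it could see no number of the calculation.

B: Put the step down, then.

A: The step as drawn is `COC(=O)[CH-:4][S@@+:6](C)[CH2:7][C:8](C(F)(F)C(F)(F)F)=[CH2:5]>>COC(=O)[C@H:4]([CH2:5][C:8](C(F)(F)C(F)(F)F)=[CH2:7])[S:6]C`.

B: What can be read straight off that drawing?

A: C4 carries the ester group and a formal negative charge. It is bonded to S6, which carries a formal positive charge, a methyl group and C7. C7 is joined to C8, and C8 bears the perfluoroalkyl group and a double bond to C5. Across the arrow, C5-C4 forms, C7-S6 breaks, C8-C7 rises to a double bond and C5-C8 drops to a single bond. The step drawn here, read from left to right, is a [2,3]-sigmatropic rearrangement of an allylic sulfonium or ammonium ylide.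

B: What did the forecaster reason about the barrier?

A: The forecaster reasoned that the ester group would spread the charge on C4 and make the ylide a weaker nucleophile. It expected that to raise the barrier against simple alkyl ylides.

B: Was anything pulling the other way?

A: The forecaster thought that the perfluoroalkyl group on C8 would draw electron density from the alkene and leave C5 readier for attack. It expected that pull to offset the ester effect in part, and it argued that the same pull should weaken C7-S6. The forecaster concluded with one figure for the barrier in the gas phase.

B: And the geometry at the saddle point?

A: The forecaster pictured C5-C4 still long and C7-S6 stretched past its normal length, and it guessed a length for each.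

B: Where did it put the saddle point along the path?

A: The forecaster reasoned that the ylide would have to give up some delocalisation before bond formation paid back, and that this should push the transition state later. It expected strong exothermicity to pull the other way, and it concluded that the transition state would be central.

B: Now the calculation. How high is the climb?

A: Unless something else is named, an energy here is an enthalpy at ωB97M-V/def2-TZVP on geometries from B3LYP-D3(BJ)/def2-SVP in the gas phase and a barrier is counted from the minimum at the reactant end of the path. One set of structures, the saddle point and the minima on both sides as optimised at B3LYP-D3(BJ)/def2-SVP, gives a barrier in enthalpy above the minimum at the reactant end of the path in the gas phase of 6.0 kcal/mol at B3LYP-D3(BJ)/def2-SVP, 10.6 kcal/mol at M06-2X/6-31G(d), 8.4 kcal/mol at PBE0-D3(BJ)/def2-SVP, 11.6 kcal/mol at ωB97X-D/6-311+G(d,p) and 14.1 kcal/mol at ωB97M-V/def2-TZVP. The blind forecast of 17.0 kcal/mol for the barrier in enthalpy above the minimum at the reactant end of the path at ωB97M-V/def2-TZVP//B3LYP-D3(BJ)/def2-SVP in the gas phase lies 2.9 kcal/mol over the calculated value.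

B: And the two ends of the path against each other?

A: The step carries a reaction energy of -31.9 kcal/mol at ωB97M-V/def2-TZVP//B3LYP-D3(BJ)/def2-SVP in the gas phase, in enthalpy, between the minima at the two ends of the path.

B: Does a continuum around the molecule change the climb?

A: The barrier, counted from the reactant at its lowest located minimum, moves by 0.4 kcal/mol on the way from the gas phase into the SMD (solvation model based on density) continuum model of acetonitrile, at B3LYP-D3(BJ)/def2-SVP, in electronic energy: the two values count as about the same. The barrier, counted from the reactant at its lowest located minimum, moves by 0.3 kcal/mol on the way from the gas phase into the SMD (solvation model based on density) continuum model of toluene, at B3LYP-D3(BJ)/def2-SVP, in electronic energy: the two values count as about the same.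

B: On to the structure at the top of the climb.

A: The saddle point has a single imaginary frequency of 238i cm-1.

B: What about the forming bond?

A: The new bond ends up with C5-C4 at 1.54 Å at the product end of the path, and the optimised structure at the saddle point has C5-C4 at 2.56 Å at the transition state. The forecast of 2.25 Å for C5-C4 is 0.31 Å shorter than the calculated value.

B: And the breaking bond?

A: It starts out with C7-S6 at 1.91 Å at the reactant end of the path, and the saddle point has C7-S6 at 2.34 Å at the transition state. The forecast of 2.35 Å for C7-S6 is 0.01 Å longer than the calculated value and counts as a hit.

B: What are the electrons doing there?

A: By bond order is meant the Wiberg bond order in the IAO basis, by charge the IAO charge, at B3LYP-D3(BJ)/def2-SVP. The saddle point has a C5-C4 bond order of 0.24 at the transition state and a C7-S6 bond order of 0.42. Around C8 the same structure has a C8-C7 bond order of 1.32 and a C5-C8 bond order of 1.58.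

B: How far along is each of the two main bonds?

A: C5-C4 has made 22% of its change in bond order, and C7-S6 has made 48% of its change in bond order. At the transition state, C7-S6 is further along than C5-C4.

B: What of the charges on C4 and S6?

A: The reactant end of the path has C4 with a charge of -0.61 e at the reactant end of the path and S6 with a charge of 0.73 e. The saddle point has C4 with a charge of -0.46 e at the transition state and S6 with a charge of 0.51 e.

B: And the motion in the imaginary mode?

A: Of the stretching of the two forming and breaking bonds in the imaginary mode, C5-C4 makes up 63%.

B: How does the path run as a whole?

A: Along the path the bonds change in one stage, and the calculation finds a synchronicity of 0.63 at the transition state. The two forming and breaking bonds have made 35% of their change in bond order on average at the transition state. As for the place of the saddle point on the path, the blind forecast that the transition state would be central does not hold: this is an early transition state.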